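A: The heavy atoms of the bonds to make and break carry their labels in `CN(C)C[CH:6](N)[CH2:5][OH:7]>>[H]/[O+:7]=[C-:5]\[H].CN(C)C[CH2:6]N`. C6-H5 forms, C5-H5 and C6-C5 break, and C5-O7 rises to a double bond.

B: So H5 passes from C5 to C6, and C5 leaves the chain with O7. What is left on each side?

A: The small product is `[H]/[C-:5]=[O+:7]\[H]`, with one hydrogen on C5, one on O7, a formal minus on C5 and a formal plus on O7. The other product is `CN(C)C[CH2:6]N`, where C6 still bears its amino group and the arm with the dimethylamino group.

B: And the saddle point between them?

A: It was found at B3LYP-D3(BJ)/def2-SVP. There, three of the four named atoms, C5, C6 and H5, form a ring, and C5-O7 lies outside it.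

B: Two questions, then. How high is this saddle point, and how far does the number differ from level to level on these same structures?

A: The saddle point and the minima on both sides were optimised at that one level, and every other level is a single point on those structures. The level is B3LYP-D3(BJ)/def2-SVP in the gas phase and the energies are given in electronic energy, unless something else is named; a barrier is counted from the minimum at the reactant end of the path. The geometry's own level yields a barrier in electronic energy above the minimum at the reactant end of the path at B3LYP-D3(BJ)/def2-SVP in the gas phase that comes to 82.2 kcal/mol. For the step as a whole, the calculation has a reaction energy of 63.5 kcal/mol in electronic energy between the minima at the two ends of the path at B3LYP-D3(BJ)/def2-SVP in the gas phase.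

B: Take the level whose name stands closest to that one. What comes out?

A: On the same geometries, the calculation yields a barrier in electronic energy above the minimum at the reactant end of the path at B3LYP/def2-SVP//B3LYP-D3(BJ)/def2-SVP in the gas phase that comes to 82.7 kcal/mol. The step carries a reaction energy of 62.7 kcal/mol in electronic energy between the minima at the two ends of the path at B3LYP/def2-SVP//B3LYP-D3(BJ)/def2-SVP in the gas phase. Going from B3LYP-D3(BJ)/def2-SVP to B3LYP/def2-SVP//B3LYP-D3(BJ)/def2-SVP, in electronic energy in the gas phase, moves the barrier, counted from the minimum at the reactant end of the path, by 0.5 kcal/mol, which counts as about the same.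

B: Now a change of both functional and basis set: what comes out?

A: The computed saddle point stands at a barrier in electronic energy above the minimum at the reactant end of the path at M06-2X/def2-TZVP//B3LYP-D3(BJ)/def2-SVP in the gas phase that comes to 89.0 kcal/mol. For the step, the same geometries carry a reaction energy of 65.8 kcal/mol in electronic energy between the minima at the two ends of the path at M06-2X/def2-TZVP//B3LYP-D3(BJ)/def2-SVP in the gas phase. Going from B3LYP-D3(BJ)/def2-SVP to M06-2X/def2-TZVP//B3LYP-D3(BJ)/def2-SVP, in electronic energy in the gas phase, raises the barrier, counted from the minimum at the reactant end of the path, by 6.8 kcal/mol.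

B: What are the two numbers for one more functional on that basis set?

A: The saddle point here comes with a barrier in electronic energy above the minimum at the reactant end of the path at ωB97M-V/def2-TZVP//B3LYP-D3(BJ)/def2-SVP in the gas phase that comes to 88.1 kcal/mol. The step carries a reaction energy of 63.9 kcal/mol in electronic energy between the minima at the two ends of the path at ωB97M-V/def2-TZVP//B3LYP-D3(BJ)/def2-SVP in the gas phase. Going from B3LYP-D3(BJ)/def2-SVP to ωB97M-V/def2-TZVP//B3LYP-D3(BJ)/def2-SVP, in electronic energy in the gas phase, raises the barrier, counted from the minimum at the reactant end of the path, by 5.9 kcal/mol.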